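`C/[C:5](=[CH:3]/[C:9](c1ccc(C(F)(F)F)cc1)=[O:8])[O:4][CH:1]=O`

On C5 sits a methyl group, and C5 also carries O4, the oxygen through which the formyl carbon C1 is attached. C1 bears one hydrogen and a carbonyl oxygen of its own, and these two stay on it in reactant and product alike. Next to C5 stands C3, which carries one hydrogen, is doubly bonded to C5 and is singly bonded to C9. C9 is a ketone carbon: it is doubly bonded to O8 and bears a benzene ring, and that ring has a trifluoromethyl group para to C9. The reactant, `C/[C:5](=[CH:3]/[C:9](c1ccc(C(F)(F)F)cc1)=[O:8])[O:4][CH:1]=O`, is therefore a formate ester of an enol, and the chain of C5, C3 and C9 links O4 to O8.

In the reaction, the formyl group moves from one of these oxygens to the other: the new bond O8-C1 forms and O4-C1 breaks. Along the chain, C3-C5 drops to a single bond, C9-C3 rises to a double bond, C5-O4 rises to a double bond and O8-C9 drops to a single bond. No hydrogen moves, and no bond between two carbon atoms is made or lost, so reactant and product are isomers.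

The product, `C[C:5](/[CH:3]=[C:9](/c1ccc(C(F)(F)F)cc1)[O:8][CH:1]=O)=[O:4]`, is again a formate ester of an enol, now at the other end of the chain. The methyl group stays on C5, which has become the carbon of a methyl ketone with O4 as its carbonyl oxygen. The aryl ring stays on C9, which now carries O8 and is doubly bonded to C3. O8 in turn bears the formyl group. C3 keeps its hydrogen and still stands between C5 and C9, and the trifluoromethyl group remains para to C9 on the ring.

As drawn, this reaction is a 1,5-shift of an acyl group between the two oxygens of an enol ester of a 1,3-dicarbonyl compound; a card of that class is counted over 35 such reactions that we have computed ourselves, each with a path that joins its two ends; all of them start from an enol formate, acetate or other ester formed at the acetyl group of a 1,3-diketone, or an enol acetate formed at the formyl group of a 3-oxoaldehyde, and have 14 to 23 non-hydrogen atoms in all; the same holds of this reaction, which is not one of them. A barrier counts from the minimum at the reactant end of the path; all energies are electronic, at ωB97M-V/def2-TZVP//B3LYP-D3(BJ)/def2-SVP in the gas phase. The card's barriers have a median of 14.5 kcal/mol, which is the card's estimate for this reaction; eight of ten lie between 12.4 kcal/mol and 16.6 kcal/mol. As an estimate for a member left out, the median of the others has a mean absolute error of 1.1 kcal/mol; for 77% of the members it lies within two kcal/mol. Calculated, this reaction's barrier is 11.7 kcal/mol. This barrier lies under the lower end of the span in which eight of ten of the card's barriers lie. The estimate is 2.8 kcal/mol too high; this miss is larger than the card's mean error, 1.1 kcal/mol. At the saddle point, for O8-C1 the card's middle eight tenths run from 1.67 Å to 1.78 Å; the median of all, 1.75 Å, is the estimate; the calculated length, 1.68 Å, lies 0.07 Å from it; for O4-C1 the card's middle eight tenths run from 1.68 Å to 1.80 Å; the median of all, 1.76 Å, is the estimate; the calculated length, 1.68 Å, lies 0.08 Å from it. By how far its bonds have changed, this is a central transition state.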